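We write the step on the board and read it slowly: `C[C:2](C)([O:5]C[C:3](O)=[O:8])[CH3:4]>>C[C:2](C)=[CH2:4].O[C:3]1([OH:8])C[O:5]1`. The forecaster thought this would be a concerted fragmentation in which the tert-butyl group would leave as an alkene. Let us check the drawing with that thought beside us. C2 carries three methyl carbons, one of them C4, and it carries O5. O5 is joined to a methylene carbon, and that methylene carbon is joined to the acid carbon C3, which holds a hydroxyl group and the double bond to O8. On the board C3-O5 and O8-H4 form, C4-H4 and C2-O5 break, C3-O8 drops to a single bond, and C2-C4 rises to a double bond. The right side shows `[CH2:4]=[C:2](C)C` and `O[C:3]1([OH:8])C[O:5]1`, the second with a ring of three atoms: C3, O5 and the methylene carbon. In the transition state the reacting atoms form a ring of six atoms: C2, C4, H4, O8, C3 and O5.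

The forecaster judged the acid carbon to be a weak target for O5. It reasoned that closing a three-membered ring would make the step strongly uphill. It reasoned too that the barrier should pay for four bonds changing at once and for that ring in the product. The forecaster concluded that the transition state should be late. The forecaster pictured C2-O5 as stretched a long way in its breaking. It expected C3-O5 to stay longer than a normal single bond, with its closure already advanced.

Now we take up the calculation. Before any energy, a word on the frame: barriers are counted from the minimum at the reactant end of the path; unless something else is named they are given in electronic energy, in the gas phase, at ωB97M-V/def2-TZVP//B3LYP-D3(BJ)/def2-SVP. For the whole change from left to right the calculation has a reaction energy of 42.4 kcal/mol in electronic energy between the minima at the two ends of the path at ωB97M-V/def2-TZVP//B3LYP-D3(BJ)/def2-SVP in the gas phase. The climb itself is a barrier in electronic energy above the minimum at the reactant end of the path at ωB97M-V/def2-TZVP//B3LYP-D3(BJ)/def2-SVP in the gas phase that comes to 74.1 kcal/mol. The blind forecast of 62.0 kcal/mol for the barrier in electronic energy above the minimum at the reactant end of the path at ωB97M-V/def2-TZVP//B3LYP-D3(BJ)/def2-SVP in the gas phase was 12.1 kcal/mol too low.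

We move to the distances, starting with the ether bond on the tert-butyl side. The optimised structures take it from C2-O5 measuring 1.44 Å at the reactant end of the path to C2-O5 measuring 2.28 Å at the transition state. The forecast of 2.15 Å for C2-O5 was 0.13 Å too short, which counts as a hit.

The closing bond of the ring comes next. We set C3-O5 measuring 1.42 Å at the product end of the path beside C3-O5 measuring 2.11 Å at the transition state. The forecast of 1.90 Å for C3-O5 was 0.21 Å too short.

That leaves the migrating hydrogen. On the side it departs from we read C4-H4 measuring 1.10 Å at the reactant end of the path and C4-H4 measuring 1.51 Å at the transition state. On the side where it arrives we read O8-H4 measuring 1.14 Å and O8-H4 measuring 0.98 Å at the product end of the path.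

We turn from distances to the electrons. By bond order is meant the Wiberg bond order in the IAO basis, by charge the IAO charge, at B3LYP-D3(BJ)/def2-SVP. On the ring oxygen we compare O5 with a charge of -0.40 e at the reactant end of the path with O5 with a charge of -0.64 e at the transition state. Alongside stand H4 with a charge of 0.15 e at the reactant end of the path and H4 with a charge of 0.31 e at the transition state.

What do the bonds themselves look like at the top of the climb? The bond order of C3-O5 at the transition state, 0.24, is smaller than that of O8-H4, 0.51. The bond order of C2-O5 at the transition state, 0.19, is smaller than that of C4-H4, 0.30. The two bonds that keep their atoms throughout carry a bond order of 1.39 for C3-O8 at the transition state and a bond order of 1.50 for C2-C4.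

As for the sequence along the path, along the path C3-O5 lags behind C2-O5, and along the path C4-H4 and O8-H4 change together. How far has each bond come? Taking the breaking pair, C2-O5 stands at 79% of its change in bond order at the transition state, and C4-H4 stands at 71% of its change in bond order. Taking the forming pair, O8-H4 stands at 64% of its change in bond order, and C3-O5 stands at 24% of its change in bond order. On average the four forming and breaking bonds stand at 60% of their change in bond order. The blind forecast that the transition state would be late does not hold: the saddle point is central.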